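Study notes on one step, drawn here so that I can read it again later: `C=[C:8](C)[C:3](=O)[O:6][CH:7]=O>>C=[C:8](C)[CH:7]=O.O=[C:3]=[O:6]`.

The forecaster thought of this as a concerted extrusion of carbon dioxide from a mixed anhydride, with the formyl group shifting from O6 across to C8. Reading the drawing for myself: C3 is a carbonyl carbon bonded to C8 and to the bridging O6, and O6 carries the formyl carbon C7. C8 carries a methyl group and a methylene end. One bond forms and two break. C8-C7 is the new bond, C3-C8 breaks and C7-O6 breaks, while C3-O6 rises to a double bond in the carbon dioxide that leaves. The atoms C8, C3, O6 and C7 make up a ring of four atoms at the transition state.

The forecaster reasoned that a four-centre shift of this kind would be electronically poorly matched. It argued that C7 would have to bond to C8 with its link to O6 still largely intact. It expected neither good cyclic overlap nor a stabilised ionic route. The forecaster assumed that the groups on C8 and C7 would help only slightly. From all this one would expect a barrier above the usual pericyclic range. The forecaster reasoned that the exothermic loss of carbon dioxide would pull the transition state somewhat earlier than the ring alone would suggest. The forecaster guessed a length for C3-C8 and one for C8-C7 as well. The forecaster concluded that breaking and forming would be about equally advanced and that the transition state would be central.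

That was everything one could get from the structures alone, so now the calculation, one item at a time.

Start with the path: the path has a single stage. The optimised structure on it has a single imaginary frequency of 710i cm-1. In that motion, C8-C7 makes up 40% of the stretching of the three forming and breaking bonds in the imaginary mode, and C3-C8 makes up 38% of the stretching of the three forming and breaking bonds in the imaginary mode. The remaining part belongs to the other breaking bond: C7-O6 makes up 22% of the stretching of the three forming and breaking bonds in the imaginary mode.

Geometry comes next, beginning with the new bond C8-C7. The computed path has a C8-C7 distance of 1.49 Å at the product end of the path and a C8-C7 distance of 1.85 Å at the transition state. The forecast of 2.20 Å for C8-C7 came out 0.35 Å too long.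

The breaking bond C3-C8 is the next one to look at. The optimised structures have a C3-C8 distance of 1.49 Å at the reactant end of the path and a C3-C8 distance of 1.73 Å at the transition state. The forecast of 2.10 Å for C3-C8 came out 0.37 Å too long. Setting the two carbon-carbon bonds side by side, C8-C7 at the transition state, 1.85 Å, is longer than C3-C8, 1.73 Å.

The other bond to break is C7-O6. Its stretch runs from a C7-O6 distance of 1.37 Å at the reactant end of the path to a C7-O6 distance of 1.89 Å at the transition state.

Now the energy. Barriers are counted from the minimum at the reactant end of the path; unless something else is named they are given in electronic energy, in the gas phase, at ωB97M-V/def2-TZVP//B3LYP-D3(BJ)/def2-SVP. Over the whole step the calculation reaches a reaction energy in electronic energy between the minima at the two ends of the path at ωB97M-V/def2-TZVP//B3LYP-D3(BJ)/def2-SVP in the gas phase that comes to -11.4 kcal/mol. For the height of the step it has a 61.9 kcal/mol barrier in electronic energy above the minimum at the reactant end of the path at ωB97M-V/def2-TZVP//B3LYP-D3(BJ)/def2-SVP in the gas phase. The blind forecast of 58.0 kcal/mol for the barrier in electronic energy above the minimum at the reactant end of the path at ωB97M-V/def2-TZVP//B3LYP-D3(BJ)/def2-SVP in the gas phase came out 3.9 kcal/mol too low.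

The bonding is the last thing to go through. The bond orders are of Wiberg's kind, in the IAO basis and the charges are IAO charges, at B3LYP-D3(BJ)/def2-SVP. The link between the two carbons that meet has a C8-C7 bond order of 0.51 at the transition state, and C8-C7 has made 48% of its change in bond order. Of the two bonds on their way out, the bond order of C7-O6 at the transition state, 0.35, is smaller than that of C3-C8, 0.61. In terms of progress, C3-C8 has made 40% of its change in bond order at the transition state, and C7-O6 has made 66% of its change in bond order. C7-O6 is further along than C3-C8 at the transition state. The forecaster expected C7-O6 to be still largely intact as C7 bonds to C8, but it is further broken than that. Inside the departing carbon dioxide unit the calculation has a C3-O6 bond order of 1.41 at the transition state.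

The charges on that same unit are worth writing down in pairs. Its carbon goes from a charge of 0.50 e on C3 at the reactant end of the path to a charge of 0.57 e on C3 at the transition state. Its bridging oxygen goes from a charge of -0.35 e on O6 at the reactant end of the path to a charge of -0.45 e on O6 at the transition state.

That leaves the overall look of the structure. On average the three forming and breaking bonds stand at 52% of their change in bond order. The blind forecast that the transition state would be central holds: the transition state is central.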